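`CC(=O)[C:5]#[N+:2][N-:3]C.C/[CH:9]=[CH:7]\C=O`

Ring first: the bonds change in a ring of five atoms, with C5, N2 and N3 on one molecule and C7 and C9 on the other. The reaction as drawn:

`CC(=O)[C:5]#[N+:2][N-:3]C.C/[CH:9]=[CH:7]\C=O>>CC(=O)[C:5]1=[N:2][N:3](C)[C@H:9](C)[C@@H:7]1C=O`

The step drawn here, read from left to right, is a 1,3-dipolar cycloaddition of a nitrile imine to an alkene.

Reading the left side: C5 carries the acetyl group and is triple-bonded to N2. N2 has the plus charge and stands between C5 and N3. N3 has the minus charge and carries a methyl group. So the three-atom unit runs C5, N2, N3, and its two ends are C5 and N3. In the alkene, C7 and C9 share the double bond. C7 carries the aldehyde group and C9 carries a methyl group.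

Two bonds form: C5-C7 and N3-C9. C7-C9 drops to a single bond. C5-N2 is drawn triple on the left and double on the right. The formal charges on N2 and N3 are gone on the right, and nothing leaves: every atom of both molecules stands in the product. Its ring runs C5, N2, N3, C9, C7 and back to C5, and C7 and C9 are drawn as stereocentres.

Conventions for these notes: unless something else is named, an energy here is an electronic energy at B3LYP-D3(BJ)/def2-SVP in the gas phase and a barrier is counted from the complex of the two partners. Also, the bond orders are of Wiberg's kind, in the IAO basis and the charges are IAO charges.

Now the two new bonds, C5-C7 and N3-C9: at 24% of the stretch of the path in which the bonds change, the electronic energy at B3LYP-D3(BJ)/def2-SVP in the gas phase is 6.2 kcal/mol above the complex of the two partners, with C5-C7 at 2.53 Å (bond order 0.11), N3-C9 at 2.41 Å (0.16).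

Where does the transition state lie? The transition state is reached at 38% of the stretch of the path in which the bonds change.

How high is it? The calculation puts it at a barrier that comes to 7.2 kcal/mol above the complex of the two partners, in electronic energy at B3LYP-D3(BJ)/def2-SVP in the gas phase. Beside that stands a barrier that comes to 9.7 kcal/mol above the complex of the two partners, in electronic energy at ωB97M-V/def2-TZVP//B3LYP-D3(BJ)/def2-SVP in the gas phase.

How far have the bond changes come at that saddle point? Judged by how far the bond changes have come at the transition state, 24% on average (under 40% early, over 60% late), the transition state is early; the per cent of the stretch says where it lies on the way, which is another measure.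

Which of the two new bonds has come further there? N3-C9 and C5-C7 are about equally far along at the transition state.

And over the whole stretch, do C5-C7 and N3-C9 change together or one after the other? Along the path N3-C9 and C5-C7 change together.

Next, C5-C7 and N3-C9 once again: at 75% of the stretch of the path in which the bonds change, the electronic energy at B3LYP-D3(BJ)/def2-SVP in the gas phase is 11.4 kcal/mol below the complex of the two partners, with C5-C7 at 1.90 Å (bond order 0.71), N3-C9 at 1.86 Å (0.71).

From the point at 75% of that stretch the energy has 39.1 kcal/mol yet to fall to the minimum at the product end of the path. The step has a -50.5 kcal/mol reaction energy between the minima at the two ends of the path, in electronic energy at B3LYP-D3(BJ)/def2-SVP in the gas phase.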